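`C[Se@@:2](=[O:8])[CH2:3]/[CH:4]=[CH:1]/c1ccncc1`

C1-O8 has to form and C3-Se2 has to break in the reaction `C[Se@@:2](=[O:8])[CH2:3]/[CH:4]=[CH:1]/c1ccncc1>>C[Se:2][O:8][C@@H:1](c1ccncc1)[CH:4]=[CH2:3]`. The step drawn here, read from left to right, is a [2,3]-sigmatropic rearrangement of an allylic sulfoxide or selenoxide (the Mislow-Evans type). The reactant `C[Se@@:2](=[O:8])[CH2:3]/[CH:4]=[CH:1]/c1ccncc1` is a selenoxide whose selenium atom, Se2, carries a methyl group, the oxygen O8 through a bond drawn double, and the methylene carbon C3. Se2 is drawn as a stereocentre. C3 is attached to C4, and C4 and C1 share a double bond drawn trans, each of these two carbons bearing one hydrogen. C1 also bears a pyridine ring, bonded through the ring carbon para to the ring nitrogen. The product `[CH2:3]=[CH:4][C@@H:1]([O:8][Se:2]C)c1ccncc1` is a selenenate ester of an allylic alcohol, in which O8 bridges Se2 and C1. Here C1 is the stereocentre, with its hydrogen, the pyridine ring, O8 and C4 as its four substituents. C1-C4 drops to a single bond, C4-C3 rises to a double bond, and Se2-O8 drops to a single bond. C3 is the methylene end of the new vinyl group, and Se2 has two bonded partners, the methyl group and O8. At the transition state, the reacting atoms form a ring of five atoms. The comparison is of electronic energies in the gas phase; the two levels differ in how the energy is computed, not in the structures: the geometries are those of B3LYP-D3(BJ)/def2-SVP; reaction energies are differences between the reactant and the product, each at its lowest located minimum. From B3LYP-D3(BJ)/def2-SVP to ωB97M-V/def2-TZVP this step's reaction energy goes from -13.9 kcal/mol to -12.6 kcal/mol: the reaction energy shifts by +1.3 kcal/mol. In this class, with 139 steps counted, the median shift is +8.8 kcal/mol and eight of ten fall between +2.1 kcal/mol and +10.7 kcal/mol; this step, one of those counted, lies under that span. For a further step of this class, the estimate of the reaction energy at ωB97M-V/def2-TZVP is the value at B3LYP-D3(BJ)/def2-SVP plus 8.8 kcal/mol, usually to within 6.7 kcal/mol (how far that span reaches from its median); that margin is on the change of level alone. For this step the rule yields -13.9 kcal/mol plus 8.8 kcal/mol, that is -5.1 kcal/mol, against -12.6 kcal/mol at ωB97M-V/def2-TZVP, a gap of 7.5 kcal/mol, outside the margin.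

How often such an estimate holds was counted on some computed cases of the class; for further cases it may hold less often.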